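`COC(=O)[C:6](C#N)=[N+:4]=[N-:1].CO[C:9]#[C:3]C`

Student: How does the ring close when the diazo compound meets the alkyne, and where along the way is the top of the climb?

Begin with the bonds. C6-C3 forms and N1-C9 forms; those are the two new links, and no bond is broken outright. The diazo partner is `COC(=O)[C:6](C#N)=[N+:4]=[N-:1]`. Its carbon C6 carries a methyl ester group and a cyano group and is joined to N4, which in turn is joined to the terminal nitrogen N1. The alkyne partner is `CO[C:9]#[C:3]C`, with a methoxy group on C9 and a methyl group on C3. The product is `COC(=O)[C@:6]1(C#N)[N:4]=[N:1][C:9](OC)=[C:3]1C`. Reading round its ring you pass C6, N4, N1, C9 and C3, so the ring as drawn has five members. In the drawing C6-N4 drops to a single bond, and the triple bond C3-C9 is reduced to a double bond.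

Several things are open, and the drawings do not settle them. How many stages does the path have? Where on it does the transition state lie? Is one of the two new bonds further along there than the other? And how high is the climb?

Two conventions are needed for the walk along the path. For the energies, the level is B3LYP-D3(BJ)/def2-SVP in the gas phase and the energies are given in electronic energy, unless something else is named; a barrier is counted from the complex of the two partners. For the bonds, the charges are IAO charges and the bond orders are of Wiberg's kind, in the IAO basis.

On the stages, the path has a single stage. Now look at the two gaps that have to close, the one between C6 and C3 and the one between N1 and C9, at a point on the way up. 24% into the stretch of the path in which the bonds change, the electronic energy at B3LYP-D3(BJ)/def2-SVP in the gas phase stands at 25.3 kcal/mol above the complex of the two partners; C6-C3 is 2.43 Å long (bond order 0.18), N1-C9 is 2.24 Å long (0.23).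

Next comes the question of where the top is. In the calculation the transition state comes at 30% of the stretch of the path in which the bonds change, and judged by how far the bond changes have come, the transition state is early. At that geometry the reacting atoms C6, N4, N1, C9 and C3 form a ring of five atoms, with the ester carbonyl group s-trans to the reacting C6-N4 double bond. As for the two new bonds, N1-C9 and C6-C3 are about equally far along at the transition state.

What does the climb cost? The optimised saddle point stands for a barrier of 25.9 kcal/mol in electronic energy above the complex of the two partners at B3LYP-D3(BJ)/def2-SVP in the gas phase. With the energy taken again on the same geometries, the result is a barrier of 29.2 kcal/mol in electronic energy above the complex of the two partners at ωB97M-V/def2-TZVP//B3LYP-D3(BJ)/def2-SVP in the gas phase.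

Now cross to the product side and look at the same two contacts once again, along with the energy against the complex. 75% into the stretch of the path in which the bonds change, the electronic energy at B3LYP-D3(BJ)/def2-SVP in the gas phase stands at 7.3 kcal/mol below the complex of the two partners; C6-C3 is 1.85 Å long (bond order 0.78), N1-C9 is 1.68 Å long (0.84).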